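Notes to self, for rereading later. Start with what hangs on the reacting atoms. In `Cl[C:3]#[N+:5][N-:2]c1ccccc1`, C3 carries a chlorine and is triple-bonded to N5. N5 bears the formal plus charge and has N2 as its other neighbour. N2 bears the formal minus charge and a phenyl ring. In `COC(OC)[C:1]#[CH:6]`, C1 and C6 share the triple bond. C1 carries the dimethoxymethyl group, whose central carbon holds two methoxy groups and one hydrogen, and C6 is the terminal carbon with its single hydrogen.

The whole step as drawn: `Cl[C:3]#[N+:5][N-:2]c1ccccc1.COC(OC)[C:1]#[CH:6]>>COC(OC)[c:1]1[n:2](-c2ccccc2)[n:5][c:3](Cl)[cH:6]1`.

As drawn, from left to right, this step is a 1,3-dipolar cycloaddition of a nitrile imine to an alkyne.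

Two bonds form, C3-C6 and N2-C1. The two alkyne carbons are different, so the drawing fixes one of two possible ways of joining: the chlorine-bearing C3 goes to the hydrogen-bearing C6, and the phenyl-bearing N2 goes to C1, the carbon with the dimethoxymethyl group. N5 gains no new partner and keeps N2 and C3 as its neighbours.

The product as drawn has a five-membered ring. Going round it: C1, N2, N5, C3, C6, and back to C1. So the phenyl ring on N2 and the dimethoxymethyl group on C1 end up on neighbouring ring atoms, and the chlorine on C3 and the hydrogen on C6 do too. The formal charges on N2 and N5 are gone in the product as drawn, and the phenyl ring and the methoxy groups keep all their bonds.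

The structures stop there, and the rest needs numbers. Conventions, for when I reread this: unless something else is named, an energy here is an electronic energy at B3LYP-D3(BJ)/def2-SVP in the gas phase, and a barrier is counted from the complex of the two partners. Also, the charges are IAO charges and the bond orders are of Wiberg's kind, in the IAO basis.

Where on the path does the transition state lie? The transition state comes at 17% of the stretch of the path in which the bonds change.

How high is that saddle point? The calculation has a barrier of 5.5 kcal/mol in electronic energy above the complex of the two partners at B3LYP-D3(BJ)/def2-SVP in the gas phase. Beside it stands a barrier of 8.2 kcal/mol in electronic energy above the complex of the two partners at ωB97M-V/def2-TZVP//B3LYP-D3(BJ)/def2-SVP in the gas phase.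

How much of the bond-order change has been made at the transition state? The two forming bonds have made 12% of their change in bond order at the transition state, on average: by that measure (under 40% early, over 60% late) it is early; where it lies on the way, in per cent of the stretch, is another measure.

The path runs in one stage.

Now look at the atom pairs C3 and C6, N2 and C1. 25% into the stretch of the path in which the bonds change, the electronic energy at B3LYP-D3(BJ)/def2-SVP in the gas phase stands at 4.7 kcal/mol above the complex of the two partners; C3-C6 is 2.18 Å long (bond order 0.33), N2-C1 is 2.51 Å long (0.20).

Same pairs again, C3-C6 and N2-C1. 76% into that stretch the energy stands at -49.8 kcal/mol; C3-C6 is 1.50 Å long (bond order 1.11), N2-C1 is 1.83 Å long (0.86).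

At 76% of that stretch the path is not yet at its end: the energy there lies 57.8 kcal/mol above the minimum at the product end of the path. The step comes with a reaction energy in electronic energy between the minima at the two ends of the path at B3LYP-D3(BJ)/def2-SVP in the gas phase that comes to -107.6 kcal/mol.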